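The bonds to be made and broken are named by the atom labels in this reaction: `C[CH2:9][OH:4].C[C:2](c1cc(F)cc(F)c1)=[O:7]>>C[CH:9]=[O:4].C[C@H:2](c1cc(F)cc(F)c1)[OH:7]`. The step drawn here, read from left to right, is an uncatalysed transfer of two hydrogens from an alcohol to a carbonyl group. The alcohol is ethanol, `C[CH2:9][OH:4]`: C9 bears a methyl group, the hydroxyl oxygen O4, the hydrogen H9 and one further hydrogen, and O4 bears H4. The carbonyl partner is a ketone, `C[C:2](=[O:7])c1cc(F)cc(F)c1`: C2 is double-bonded to O7 and carries a methyl group and a phenyl ring with fluorine on both meta positions. H9 leaves C9 and passes to C2: H9-C9 breaks and H9-C2 forms. H4 leaves O4 and passes to O7: O4-H4 breaks and H4-O7 forms. C9-O4 rises to a double bond, and C9 becomes the aldehyde carbon of acetaldehyde, `CC=O`. C2-O7 drops to a single bond. The product alcohol, `C[C@@H:2]([OH:7])c1cc(F)cc(F)c1`, is drawn as a single enantiomer, with C2 as its stereocentre. A barrier is counted from the separated molecules; nothing was optimised in a solvent model: the gas-phase geometries are kept, and the energy in such a model is computed on them as they are; the barriers told here are electronic energies, all at B3LYP-D3(BJ)/def2-SVP. In the gas phase this step's barrier is 21.8 kcal/mol; in a conductor-like polarizable continuum model of acetonitrile it is 24.0 kcal/mol: the change of medium shifts the barrier by +2.2 kcal/mol. Taking the 249 counted steps of the class together, the median shift of the barrier is +2.4 kcal/mol; eight of ten lie between +1.7 kcal/mol and +3.0 kcal/mol; this step, itself counted, lies within that span. With a further step of the class in view, add 2.4 kcal/mol to the value in the gas phase, and the result estimates that step's barrier in the conductor-like model of acetonitrile; the margin on that is 0.7 kcal/mol, the span's greatest distance from the median; such a margin leaves the continuum model's own error aside. With this step's own numbers the rule reads 21.8 kcal/mol plus 2.4 kcal/mol, or 24.2 kcal/mol, while the conductor-like model of acetonitrile gives 24.0 kcal/mol; the gap, 0.2 kcal/mol, lies inside the margin; with nothing added the gap would be 2.2 kcal/mol. With the geometries unchanged, a better level, ωB97M-V/def2-TZVP, gives this step a gas-phase barrier of 30.0 kcal/mol.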